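`C#C/[CH:2]=[CH:1]\[C:5](C)(C)[CH2:3][CH3:4]`

An ethynyl group sits on C2 and two methyl groups sit on C5 in the step drawn as `C#C/[CH:2]=[CH:1]\[C:5](C)(C)[CH2:3][CH3:4]>>C#C[CH2:2][CH:1]=[C:5](C)C.[CH2:4]=[CH2:3]`. The steps of one class all share one pattern of changing bonds between the same elements; in this step a carbon-hydrogen bond forms, a carbon-carbon bond breaks, a carbon-hydrogen bond breaks, two carbon-carbon single bonds become double bonds and a carbon-carbon double bond becomes a single bond; the members are steps that start from one molecule, taken from two public data sets and computed anew. For the class it counts which bonds change and which of them share an atom, nothing else in the molecule; no member has more than 10 non-hydrogen atoms.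

What is the reactant? It is one open chain of carbon atoms. C1 and C2 are joined by a double bond and bear one hydrogen each, and the ethynyl group and C5 stand cis across that bond. C5 is a quaternary carbon: it holds C1, the two methyl groups and an ethyl group, whose methylene carbon is C3 and whose methyl carbon is C4. H4 is one of the three hydrogens on C4.

Which atoms take part? At the saddle point the reacting atoms H4, C4, C3, C5, C1 and C2 form a ring of six atoms.

Which bonds change? C4-H4 breaks and C2-H4 forms, so H4 passes from C4 to C2. C5-C3 breaks, which cuts the chain in two. C3-C4 rises to a double bond, C5-C1 rises to a double bond, and C1-C2 drops to a single bond.

What comes out? The molecule `C#C[CH2:2][CH:1]=[C:5](C)C` has its new double bond at C5-C1, with two methyl groups on C5 and one hydrogen on C1, and C2 is now a methylene carbon that bears the ethynyl group and the former H4. The molecule `[CH2:4]=[CH2:3]` is ethene, made of C3 and C4 with two hydrogens each.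

The two barriers are taken from the minimum at the reactant end of the path; one level serves throughout, B3LYP-D3(BJ)/def2-SVP, for geometries and harmonic frequencies too; free energies are for an ideal gas at 1 atm, 298.15 K; in this class one molecule passes through the saddle point. To the electronic barrier are added the changes in zero-point energy and thermal enthalpy and the entropy term, which is minus the temperature times the change in entropy. This step has an electronic barrier of 55.2 kcal/mol; in free energy it stands at 50.6 kcal/mol: a correction of -4.6 kcal/mol. 41 steps of the class are counted: their median correction is -3.9 kcal/mol, and four of five run from -5.4 kcal/mol to -2.7 kcal/mol; this step's correction lies inside that range. To estimate a further step of this class, take 3.9 kcal/mol off its electronic barrier and expect to be within 1.5 kcal/mol, as for at least four in five counted steps. Here: 51.3 kcal/mol with the median correction, 50.6 kcal/mol by the calculation: 0.7 kcal/mol apart, inside the margin.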